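`FC(F)(F)[C:2]#[N+:9][S-:8].C1C[C:7](=[O:6])CCO1`

As drawn, a trifluoromethyl group sits on C2 of the nitrile sulfide, with N9 next to it and S8 at the end of the chain, and two ring methylene groups flank the carbonyl carbon C7 of the ketone: `FC(F)(F)[C:2]#[N+:9][S-:8].C1C[C:7](=[O:6])CCO1>>FC(F)(F)[C:2]1=[N:9][S:8][O:6][C:7]12CCOCC2`. The step drawn here, read from left to right, is a 1,3-dipolar cycloaddition of a nitrile sulfide to a carbonyl group. This way round is one of two ways in which these two partners could add; calculation alone does not settle which way such partners take in an experiment. The nitrile sulfide `FC(F)(F)[C:2]#[N+:9][S-:8]` carries a formal positive charge on N9 and a formal negative charge on S8, and C2-N9 is drawn as a triple bond. The ketone `C1C[C:7](=[O:6])CCO1` is a six-membered ring of five carbons and one oxygen: a further methylene group on each side links the two methylene groups at C7 to the ring oxygen, and O6 stands outside the ring, double-bonded to C7. Two bonds form: C2-C7 joins the nitrile sulfide carbon to the carbonyl carbon, and S8-O6 joins the sulfur to the carbonyl oxygen. C7-O6 drops to a single bond. C2-N9 is a double bond in the product `FC(F)(F)[C:2]1=[N:9][S:8][O:6][C:7]12CCOCC2`, which carries no formal charge. Its new five-membered ring runs through C2, N9, S8, O6 and C7, and C7 is the spiro centre shared with the six-membered ring. As its zero a barrier has the separated molecules; barriers are told in electronic energy, at B3LYP-D3(BJ)/def2-SVP; every structure stays as optimised in the gas phase; a solvent model changes the energy alone. For this step a barrier of 12.2 kcal/mol in the gas phase stands beside one of 15.1 kcal/mol in a conductor-like polarizable continuum model of acetonitrile, and the shift is +2.9 kcal/mol. Taking the 49 counted steps of the class together, the median of the shifts is +3.8 kcal/mol, and +2.1 kcal/mol to +5.4 kcal/mol is the span of eight in ten; this step is not one of the counted; it lies within that span; this step carries the note above, and most steps with such a note were left out of such counts. As for a further step of this class, to get the barrier in the conductor-like model of acetonitrile, add 3.8 kcal/mol to the one in the gas phase, plus or minus 1.7 kcal/mol, the farthest that the span runs from its median; the margin takes up the spread of the shift: how near a continuum model comes to a real solvent is another matter. Taking this step as the case, 12.2 kcal/mol plus 3.8 kcal/mol is 16.0 kcal/mol, beside 15.1 kcal/mol computed in the conductor-like model of acetonitrile; the two lie 0.9 kcal/mol apart, inside the margin; had nothing been added, 2.9 kcal/mol would lie between the two.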